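`COc1ccc([C:8]2=[N:2][C@@H:5](C)[CH2:9]2)cc1>>COc1ccc([C:8](/[N:2]=[CH:5]/C)=[CH2:9])cc1`

`C[C@@H:5]1[CH2:9][C:8](c2c(F)c(F)c(F)c(F)c2F)=[N:2]1>>C/[CH:5]=[N:2]/[C:8](c1c(F)c(F)c(F)c(F)c1F)=[CH2:9]`

One class holds both reactions shown: taken from left to right as drawn, either one is a four-electron ring opening of a 1-azetine.

One group separates the two structures: the 4-methoxyphenyl member has a 4-methoxyphenyl group where the pentafluorophenyl member has a pentafluorophenyl group. The left-hand side of each reaction is a four-membered ring. Its atoms, in ring order, are C8, N2, C5 and C9. C5 carries a methyl group and one hydrogen, and it is a stereocentre as drawn. C9 is a methylene carbon. The right-hand side of each reaction is an open chain, with its atoms in the order C9, C8, N2, C5. The bond changes are the same in both members. C9-C5 breaks. C9-C8 rises to a double bond. N2-C5 rises to a double bond, and C5 is a stereocentre on the left-hand side alone. C8-N2 drops to a single bond.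

The changed group sits on C8 on both sides, directly on an atom whose bonds change. On the left-hand side, C8 is the ring carbon that bears it. On the right-hand side, C8 is the chain carbon between C9 and N2. The group is a benzene ring bonded to C8. In the 4-methoxyphenyl member, a methoxy group stands opposite that bond. In the pentafluorophenyl member, fluorine stands on every other carbon of the benzene ring. These substituents lie further off, beyond the ring carbon bonded to C8.

The same structures, those optimised in the gas phase, are used in both media; the level B3LYP-D3(BJ)/def2-SVP and electronic energy are common to the four reaction energies; a reaction energy is, for both members, the difference between the reactant and the product, each at its lowest located minimum, left-hand side subtracted from right-hand side; two reaction energies within 1.0 kcal/mol of each other are too close to call; otherwise the more negative one is named as the lower.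

The 4-methoxyphenyl member has a reaction energy of -3.8 kcal/mol in the gas phase, the pentafluorophenyl member one of -5.0 kcal/mol: a difference of 1.2 kcal/mol, and the pentafluorophenyl member lies lower.

Taken in a conductor-like polarizable continuum model of toluene, the reaction energy is -3.4 kcal/mol in the 4-methoxyphenyl member's case and -4.6 kcal/mol in the pentafluorophenyl member's; the two differ by 1.2 kcal/mol, with the pentafluorophenyl member the lower.

The difference, the pentafluorophenyl member's reaction energy less the 4-methoxyphenyl member's, is what a formal exchange would cost or give: the pentafluorophenyl member's reaction forwards together with the 4-methoxyphenyl member's backwards.

From the gas phase to the conductor-like model of toluene, +0.4 kcal/mol is the shift of the 4-methoxyphenyl member's reaction energy and +0.4 kcal/mol that of the pentafluorophenyl member's; the difference is -1.2 kcal/mol both times: unchanged to the tenth.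

Within the class (313 counted pairs from 264 reactions), the median shift of a reaction energy is 0.5 kcal/mol in size, the median change of a difference 0.2 kcal/mol; eight in ten differences change by 0.5 kcal/mol or less; for the 232 pairs that can be ranked in the gas phase, the ranking in the conductor-like model of toluene is the same in 225, reversed in none and too close to call in 7; that count includes this pair.

Given a further pair from this class, no correction is applied: the difference in the gas phase is taken over in the conductor-like model of toluene, and eight times out of ten that misses by 0.5 kcal/mol or less; in 225 of the 232 ranked pairs the lower member stays the same; one reaction energy alone shifts by 0.5 kcal/mol in the median, at least double the 0.2 kcal/mol of a difference; the counts compare one setting with the other and give no verdict on the continuum model.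

In this pair the difference is the same to the tenth at both settings, within the rule's 0.5 kcal/mol; and the pentafluorophenyl member keeps the lower reaction energy from the gas phase to the conductor-like model of toluene.

How often such an estimate holds was counted on some computed cases of the class; for further cases it may hold less often.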